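Look with me at this step, everyone: `[c:4]1(C(F)(F)F)c([N+](=O)[O-])cc[c:3]([cH:6]1)NC(=O)[C@@]1(C)NN=C(C1)c1ccc(cc1)NC(=O)C.[CH3:5]>>[C@]1(C)(NN=C(C1)c1ccc(cc1)NC(C)=O)C(=O)N[C:3]1[C@@H:6]([C:4](C(F)(F)F)C(=CC=1)[N+]([O-])=O)[CH3:5]`. The forecaster thought of a trade: the ring would give up its intact electron system and the methyl radical would gain a new bond. In kind, the step is an addition of a small carbon radical to a ring carbon of a six-membered aromatic ring.

Where does the new bond go? C6-C5 forms at C6, the ring carbon with a hydrogen between C3 and C4. C3 bears the amide nitrogen, and C4 bears the trifluoromethyl group. In the product, C3-C6 and C4-C6 are both drawn as single bonds.

How high should the barrier be? The forecaster reasoned that the barrier would mainly be the price of starting to disturb the ring. It assumed that the methyl radical would have no stabilisation to lose. The forecaster pictured the methyl radical as slightly nucleophilic, and it expected this electron-poor ring to react somewhat faster than plain benzene. The forecaster expected the trifluoromethyl group beside C6 to add a small penalty. Where should that leave you? The forecaster concluded that the barrier would lie a little below that of the parent arene.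

And how long should C6-C5 be at the saddle point? The forecaster expected a long bond at an early transition state. It reasoned that the activated ring would push that transition state slightly earlier.

Now you turn to the calculation, where counting starts at the separated molecules, with gas-phase electronic energy. The energies and coordinates were produced by a neural network potential named OrbMol v2.

What does the step as a whole release? The computation returns a reaction energy of -21.1 kcal/mol between the isolated, relaxed molecules of the two sides. And how high is the climb? You are looking at a barrier of 4.5 kcal/mol. The blind forecast of 7.0 kcal/mol for the barrier proved 2.5 kcal/mol too high. A single starting conformer stands behind the barrier.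

What happens to the ring around C6? The optimised structures begin with C4-C6 measuring 1.38 Å at the reactant end and a C3-C6 distance of 1.40 Å at the reactant end of the path. Beside these stand a C4-C6 distance of 1.41 Å in the transition state and a C3-C6 distance of 1.42 Å in the transition state. Then come a C4-C6 distance of 1.51 Å in the path's last minimum and a C3-C6 distance of 1.51 Å at the path's product end.

Now for the new bond, the one you were asked about. The computed product has C6-C5 at 1.55 Å at the path's product end. Next comes a C6-C5 distance of 2.20 Å at the transition state. The forecast of 2.30 Å for C6-C5 ended up 0.10 Å too long. The potential was built to copy ωB97M-V in def2-TZVPD. A shift fitted to DFT on related steps raised the energy of the separated reactants by four tenths of a kcal/mol.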